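`Br/[CH:3]=[CH:6]/[CH:5]=[CH2:9].O=C/[CH:7]=[CH:1]/C(F)(F)F>>O=C[C@H:7]1[C@@H:3](Br)[CH:6]=[CH:5][CH2:9][C@@H:1]1C(F)(F)F`

`Br/[CH:3]=[CH:6]/[CH:5]=[CH2:9].O=C/[CH:7]=[CH:1]/Cl>>O=C[C@@H:7]1[C@H:3](Br)[CH:6]=[CH:5][CH2:9][C@H:1]1Cl`

Read from left to right, both reactions drawn here are of one class: each is a Diels-Alder reaction.

What stays the same in the trifluoromethyl member and the chloro member is the diene: a four-carbon chain running C3, C6, C5, C9, with a double bond at each end, a bromine on C3 and a plain methylene end at C9. The frame of its partner is also shared: an aldehyde whose formyl group sits on C7, with C7 double-bonded to C1. In both reactions two bonds form: C9-C1 forms at one end of the diene and C3-C7 forms at the other. In the same step, C9-C5 drops to a single bond, C6-C3 drops to a single bond, C1-C7 drops to a single bond, and C5-C6 rises to a double bond. The one group that differs stands on C1: a trifluoromethyl group in the trifluoromethyl member, a chlorine atom in the chloro member. C1 takes one of the new bonds, so the changed group sits directly on a reacting carbon. Each product is a cyclohexene, a six-membered carbon ring carrying the formyl group on C7, the bromine on C3 and the changed group on C1, with C9 as its ring methylene.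

A barrier means, for both members, the height above the separated molecules; each structure is the one optimised at B3LYP-D3(BJ)/def2-SVP, whatever the level of its energy; two barriers that lie 1.0 kcal/mol or less apart count as too close to call; all barriers here are electronic energies in the gas phase.

For the trifluoromethyl member the barrier at B3LYP-D3(BJ)/def2-SVP is 5.4 kcal/mol, for the chloro member it is 10.0 kcal/mol; the gap is 4.6 kcal/mol, and the lower barrier is the trifluoromethyl member's.

At ωB97M-V/def2-TZVP, the trifluoromethyl member has a barrier of 13.2 kcal/mol and the chloro member one of 17.2 kcal/mol; the gap is 4.0 kcal/mol, and the lower barrier is the trifluoromethyl member's.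

The change from B3LYP-D3(BJ)/def2-SVP to ωB97M-V/def2-TZVP moves the trifluoromethyl member's barrier by +7.8 kcal/mol and the chloro member's by +7.2 kcal/mol; the chloro member's barrier less the trifluoromethyl member's makes a gap of +4.6 kcal/mol before the change and of +4.0 kcal/mol after, a move of 0.6 kcal/mol.

Among 3,504 counted pairs that 3,747 reactions of the class form, 6.8 kcal/mol is the median size of a barrier's move and 0.4 kcal/mol that of a gap's; eight of ten gaps move by 0.8 kcal/mol or less; the order that is called at B3LYP-D3(BJ)/def2-SVP, in 2,050 pairs, stands at ωB97M-V/def2-TZVP in 1,708, is turned round in 3 and is too close to call in 339; this pair is one of those counted.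

Where a further pair of the class comes in, the gap at B3LYP-D3(BJ)/def2-SVP carries over to ωB97M-V/def2-TZVP as it is, within 0.8 kcal/mol in eight cases of ten; against a gap's 0.4 kcal/mol, a barrier's own median move is 6.8 kcal/mol: twice as much or more; what is counted is what the change of level does to a pair's gap, not the error of either level.

This pair's own move of the gap, 0.6 kcal/mol, lies within the 0.8 kcal/mol that covers eight cases of ten; the trifluoromethyl member has the lower barrier at B3LYP-D3(BJ)/def2-SVP and at ωB97M-V/def2-TZVP alike: the order holds.

How often such an estimate holds was counted on some computed cases of the class; for further cases it may hold less often.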